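Which groups sit on the reacting atoms of `C[S@@:9]([CH2:2][C:1](F)=[CH2:5])=[O:4]>>C[S:9][O:4][CH2:5][C:1](F)=[CH2:2]`? In the molecule on the left, S9 carries a methyl group and the doubly bonded oxygen O4, and its third bond goes to the methylene carbon C2. S9 is drawn as a stereocentre, with three different groups on it. C2 is joined to C1, which bears a fluorine atom and a double bond to the terminal methylene carbon C5. The reactant is thus a sulfur atom with one oxygen, one methyl group and a three-carbon chain with fluorine on its middle carbon.

The step drawn here, read from left to right, is a [2,3]-sigmatropic rearrangement of an allylic sulfoxide or selenoxide (the Mislow-Evans type).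

Which bonds are made and broken outright? One bond forms and one breaks. C5-O4 forms, and it joins the oxygen to the terminal methylene carbon of the chain. C2-S9 breaks, so the chain loses its link to sulfur at the carbon where it was attached.

What becomes of the bonds that remain? C1-C2 rises to a double bond. C5-C1 drops to a single bond. S9-O4 drops to a single bond as well.

Which atoms make up the reacting ring at the saddle point? The reacting atoms S9, O4, C5, C1 and C2 form a ring of five atoms there.

What is new in the product, `C[S:9][O:4][CH2:5][C:1](F)=[CH2:2]`? O4 now stands between sulfur and carbon, bonded to S9 and to C5, and S9 bears the methyl group and O4. C1 keeps its fluorine, and C2 is now the terminal methylene carbon.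

Electronic energies in the gas phase, barriers from the reactant at its lowest located minimum; both levels on geometries from B3LYP-D3(BJ)/def2-SVP. -0.5 kcal/mol: by so much this step's barrier moves from B3LYP/def2-SVP, 14.9 kcal/mol, to B3LYP-D3(BJ)/def2-SVP, 14.4 kcal/mol. Over 114 steps of the class, computed alike, that change has a median of -0.8 kcal/mol; its middle eight tenths run from -1.5 kcal/mol to +0.1 kcal/mol: this step lies inside that span. Add the class's median to a barrier at B3LYP/def2-SVP: in eight of ten or more of these steps the sum lay within 0.9 kcal/mol of the barrier at B3LYP-D3(BJ)/def2-SVP; on a next step of the class allow for as much. This step's own sum, 14.1 kcal/mol, misses its barrier at B3LYP-D3(BJ)/def2-SVP by 0.3 kcal/mol: within the allowance; with nothing added the two barriers lie 0.5 kcal/mol apart; this step is one of the 114 steps counted. This step's barrier is better taken from ωB97M-V/def2-TZVP, which on the same geometries gives 28.5 kcal/mol.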